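Begin at the reactant end of the path, before any bond has started to change. You have the whole step in front of you: `C[C:1](/[CH:2]=[C:7](/c1cccc([N+](=O)[O-])c1)[CH:4]=[CH2:9])=[C:5]=O>>C[C:1]1=[CH:2][C:7](c2cccc([N+](=O)[O-])c2)=[CH:4][CH2:9][C:5]1=O`. As drawn, from left to right, this step is a six-electron ring closure of a dienylketene to a cyclohexa-2,4-dienone.

What is the reactant, atom by atom? Read the open chain from its ketene end. C5 carries the oxygen by a double bond and is joined by a second double bond to C1; it holds no hydrogen. C1 bears a methyl group and is joined by a single bond to C2. C2 carries one hydrogen and stands in a double bond to C7. C7 bears the nitrophenyl group, a benzene ring with its nitro group meta to the point of attachment, and is joined by a single bond to C4. C4 carries one hydrogen, and its double bond runs to C9, the methylene end of the chain. So six carbons lie in a row: C5, C1, C2, C7, C4, C9.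

What has to happen to turn that row into the product? Its two ends meet. C5-C9 is the new bond, and it closes the row into a six-membered ring. As drawn, no bond breaks outright. Five bonds change their order instead: C5-C1 drops to a single bond, C1-C2 rises to a double bond, C2-C7 drops to a single bond, C7-C4 rises to a double bond, and C4-C9 drops to a single bond. Does any hydrogen move? None does: C9 keeps its two, and C2 and C4 keep their one each. In the product, C5 is a ring ketone carbon, still double-bonded to its oxygen, with C1 and C9 as its ring neighbours.

And what sits at the reacting atoms? C9 bears two hydrogens and no substituent. C5 bears the oxygen. The methyl group sits on C1, right next to C5. The nitrophenyl group sits on C7, between C2 and C4, two bonds from C9 and three ring bonds from C5 in either direction.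

Now, how far has the new bond come at the saddle point?

At B3LYP-D3(BJ)/def2-SVP in the gas phase: electronic energies, counted from the minimum at the reactant end of the path; a bond's progress is the share made of its change in Wiberg bond order between the path's two ends. The step has a barrier of 6.4 kcal/mol and a reaction energy of -32.4 kcal/mol. The saddle point in numbers: C5-C9 2.23 Å (bond order 0.26). The 94 steps of its class, computed alike, have a median of 28% for how far the forming bond has come at the saddle point, and eight of ten lie between 25% and 29%; here it is 25%: this step lies at the lower edge of that span, within a point of its end. Cut in two at their median reaction energy, -28.2 kcal/mol, these steps stand so: the more downhill half has its saddle points at a median of 27%, the other half at 28%: within a point of each other: in this class the two halves do not part; this step is of the more downhill half. Three classes computed alike, in the order of their median reaction energies, each with that median and with the median of how far the bonds have come at its saddle points: an allylboration of an aldehyde, 67 steps: -36.4 kcal/mol, 38%; this step's class, 94 steps: -28.2 kcal/mol, 28%; a Diels-Alder reaction of an azine with an alkene, 210 steps: -7.0 kcal/mol, 42%. Within 3 points of the median of this step's class: there lie eight of ten or more of its steps, and so much a next step of the class has to allow for. At the more reliable ωB97M-V/def2-TZVP the median reaction energy for the Diels-Alder reaction of an azine with an alkene would be about -13 kcal/mol in place of -7.0 kcal/mol.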